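`[CH2:2]=[N+:3]=[N-:8].CC[C:4]#[C:6]C(=O)OC`

C2-C4 and N8-C6 are the two bonds to be made in `[CH2:2]=[N+:3]=[N-:8].CC[C:4]#[C:6]C(=O)OC>>CC[C:4]1=[C:6](C(=O)OC)[N:8]=[N:3][CH2:2]1`, and what has to be given up is one of the two bonds between C2 and N3 and one of the three between C4 and C6. The step drawn here, read from left to right, is a 1,3-dipolar cycloaddition of a diazo compound to an alkyne.

The diazo compound, `[CH2:2]=[N+:3]=[N-:8]`, is diazomethane, a chain of three atoms in the order C2, N3, N8. C2 is a methylene end: it bears two hydrogens and is double-bonded to N3. N3, the middle atom, carries the formal positive charge and is double-bonded to N8 as well. N8 is the nitrogen end of the chain, carries the formal negative charge and bears no substituent. In the alkyne, `CC[C:4]#[C:6]C(=O)OC`, the reacting atoms are the two carbons of the triple bond, neither of which bears a hydrogen. C4 bears an ethyl group. C6 bears the ester group, a methyl ester joined to C6 through its carbonyl carbon. The labels fix which end of the chain goes to which alkyne carbon: the carbon end C2 is joined to C4, the carbon with the ethyl group, and the nitrogen end N8 to C6, the carbon with the ester group. The bond between N3 and N8 is drawn double on both sides of the arrow. The product, `CC[C:4]1=[C:6](C(=O)OC)[N:8]=[N:3][CH2:2]1`, holds a new five-membered ring of C2, C4, C6, N8 and N3. It carries no formal charges, C2 is now a ring methylene, and the ethyl and ester groups stand on the carbon-carbon double bond of the ring.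

Counted from the separated molecules; in this class two molecules meet at the saddle point; all at B3LYP-D3(BJ)/def2-SVP, geometries and harmonic frequencies too, as ideal gases at 298.15 K and 1 atm each. The Gibbs free energy of activation is the electronic barrier plus the changes in zero-point energy and thermal enthalpy, plus the entropy term, which is minus the temperature times the change in entropy. In electronic energy 10.5 kcal/mol, in free energy 24.5 kcal/mol: this reaction's correction comes to +14.0 kcal/mol. Two molecules become one unit at the saddle point, so free motion turns into vibration: the entropy term alone comes to +13.2 kcal/mol. 227 reactions counted for the class: a median correction of +12.8 kcal/mol, four in five between +11.6 kcal/mol and +14.4 kcal/mol; here it lies inside that range. Among these reactions a correction of +12.8 kcal/mol brought the electronic barrier to the one in free energy, within a margin of 1.6 kcal/mol, in at least four cases in five. Here: 23.3 kcal/mol by the sum, 24.5 kcal/mol by the calculation: 1.2 kcal/mol apart, inside the margin.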